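What the forecaster could see was the pair of drawn structures, the list of bonds that change, and the level and medium of the question; what it could not see was any computed length, bond order, charge or energy. The case is the rearrangement `N[C:6]1=[C:7](N)C[C:1](=O)[O:4]1>>N[C:6](=[O:4])[C:7]1(N)C[C:1]1=O`. The reactant `N[C:7]1=[C:6](N)[O:4][C:1](=O)C1` is a five-membered ring. In it the ring oxygen O4 links the carbonyl carbon C1 to C6, and C6 is doubly bonded to C7. Both C6 and C7 carry an amino group, and a methylene group joins C7 to C1. The product `N[C:6](=[O:4])[C:7]1(N)C[C:1]1=O` is a three-membered ring made of C1, C7 and that methylene carbon. C1 keeps its carbonyl oxygen, while C7 bears the amino group and a primary amide built from C6 and O4. Read off the drawings, the C1-C7 bond forms and the C1-O4 bond breaks. C6-O4 rises to a double bond and C6-C7 drops to a single bond. The reacting atoms C1, O4, C6 and C7 make up a ring of four atoms at the saddle point.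

The forecaster reasoned that the amino group and the oxygen on C6 would push electron density toward C7 and make that carbon the attacking end. It thought that O4 could leave C1 once C6 was able to become an amide carbon. The forecaster judged the small-ring ketone to be a costly product that would give up the conjugation of the starting ring, so that the step should run upward in energy. From this it inferred that the transition state would look like the product. The forecaster expected a high barrier, since the cost of the small ring should already be paid at the saddle point and C1 would have to reach C7 across the ring. On the lengths, the forecaster argued that a polar carbon-oxygen bond could stretch with help from the emerging amide, and it therefore expected the forming carbon-carbon distance to be the shorter of the two.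

The geometry comes before the energy. In the optimised starting ring the bond to be broken appears as C1-O4 at 1.38 Å at the reactant end of the path, and the new bond ends as C1-C7 at 1.51 Å at the product end of the path. At the saddle point the forming contact is found as C1-C7 at 1.95 Å at the transition state. On that distance, the forecast of 1.85 Å for C1-C7 came out 0.10 Å too short, which counts as a hit. The breaking bond stands beside it as C1-O4 at 2.15 Å. The forecast of 1.95 Å for C1-O4 came out 0.20 Å too short.

How far each bond has come is a question for the bond orders, and a convention is needed for them: the bond orders are of Wiberg's kind, in the IAO basis and the charges are IAO charges, at B3LYP-D3(BJ)/def2-SVP. The computed saddle point has a bond order of 0.38 for C1-C7 at the transition state and a bond order of 0.22 for C1-O4. The two bonds that only change their order show a bond order of 1.41 for C6-O4 and a bond order of 1.18 for C6-C7. Expressed as progress, C1-C7 has covered 43% of the way to its product bond order, while C1-O4 has covered 79% of the way to its product bond order. As to the sequence, along the path C1-O4 changes before C1-C7, and along the path the bonds change in one stage. The analysis also assigns a synchronicity of 0.71 at the transition state. The charge on the departing oxygen can be followed through a charge of -0.33 e on O4 at the reactant end of the path and a charge of -0.54 e on O4 at the transition state. For both bonds at once, the two forming and breaking bonds have made 61% of their change in bond order on average. Concerning the position of the saddle point on the path, the blind forecast that the transition state would be late holds: the transition state is late.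

The energies remain, and their convention has to be fixed at this point: the level is M06-2X/def2-TZVP//B3LYP-D3(BJ)/def2-SVP in the gas phase and the energies are given in electronic energy, unless something else is named; a barrier is counted from the minimum at the reactant end of the path. Between the two ends the calculation finds a 22.1 kcal/mol reaction energy in electronic energy between the minima at the two ends of the path at M06-2X/def2-TZVP//B3LYP-D3(BJ)/def2-SVP in the gas phase. The climb to the saddle point is a barrier in electronic energy above the minimum at the reactant end of the path at M06-2X/def2-TZVP//B3LYP-D3(BJ)/def2-SVP in the gas phase that comes to 44.1 kcal/mol. For this quantity, the blind forecast of 42.0 kcal/mol for the barrier in electronic energy above the minimum at the reactant end of the path at M06-2X/def2-TZVP//B3LYP-D3(BJ)/def2-SVP in the gas phase came out 2.1 kcal/mol too low.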